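Look at `O=[CH:4][C@@H:2](O)[CH:9]=[CH2:6]` and ask what sits on the reacting atoms. C2 bears a hydroxyl group, the formyl carbon C4 and the vinyl carbon C9. C9 is doubly bonded to the terminal methylene carbon C6. Now set the product `O=[CH:4][CH2:6]/[CH:9]=[CH:2]/O` beside it. Which bonds differ? C2-C4 breaks. C4-C6 forms. C2-C9 rises to a double bond. C9-C6 drops to a single bond. The formyl group has changed ends on a frame of three carbons, and the hydroxyl group now stands on an alkene carbon.

What would you expect from the drawings alone? The forecaster reasoned that the hydroxyl group should steady the three-carbon fragment as the formyl carbon loosens from it. It thought that the formyl carbon could take up extra electron density. The forecaster concluded that the bond at the hydroxyl-bearing carbon would be stretched and largely gone at the saddle point, and that the new bond to the unsubstituted end would only be beginning there. The forecaster judged the two sides alike in energy, so it expected the barrier to be the intrinsic cost of a carbon shift softened by the substituents.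

Bond orders (Wiberg, IAO basis) and IAO charges are ours, at B3LYP-D3(BJ)/def2-SVP on the geometries of the RGD1 data set. The saddle point and the energies are that set's own: electronic energies at B3LYP-D3/TZVP in the gas phase, each side as the set optimised it. The set assigned the saddle point to this reaction with a trained classifier, and it reports no path followed from it at a DFT level.

Now the picture at the saddle point, where the reacting atoms form a ring of four. How do the two partial bonds to C4 compare? In the optimised structure C4-C6 at the transition state, 2.05 Å, and C2-C4, 2.05 Å, are about the same. For the new bond, the blind forecast of 2.30 Å for C4-C6 at the transition state is 0.25 Å longer than the calculated value. The forecast of 2.15 Å for C2-C4 is 0.10 Å longer than the calculated value and counts as a hit.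

How far has each come? In terms of bond order, C4-C6 has made 44% of its change in bond order, and C2-C4 has made 58% of its change in bond order. On these two bonds set side by side: the blind forecast that C2-C4 would be further along than C4-C6 at the transition state has the numbers leaning in its favour: they put C2-C4 ahead in its change of bond order, though not by enough on every measure for a firm call. The frame of three carbons has C2-C9 with a bond order of 1.29 at the transition state and C9-C6 with a bond order of 1.30. As to where the structure stands between the two sides, the saddle point is central.

How high is it? The calculation finds a barrier of 62.5 kcal/mol above the reactant. Here you must note that the blind forecast of 38.0 kcal/mol for the barrier lies 24.5 kcal/mol under the calculated value. The two sides differ by a reaction energy of -1.3 kcal/mol. The way back has a reverse barrier above the product that comes to 63.8 kcal/mol.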